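Let us start with what is drawn. On one side we have `CC[C:7]#[N+:3][O-:8]`: an ethyl group sits on C7, then come N3 with its formal positive charge and O8 with its formal negative charge. On the other side we have `N#C/[CH:6]=[CH:1]/Cl`: C1 carries chlorine, C6 carries the cyano group, and the two stand trans across the double bond. In the product `CC[C:7]1=[N:3][O:8][C@@H:6](C#N)[C@@H:1]1Cl` the ring has five members. C7-C1 forms and O8-C6 forms, while C1-C6 drops to a single bond and C7-N3 drops from a triple to a double bond.

Before any number, what would one say from the structures alone? The forecaster reasoned that the cyano group pulls electron density out of the alkene, and it reasoned that chlorine helps as well. It thought that the ethyl group on C7 helps the orbital match of the two partners. The forecaster argued that giving up the linear dipole has a price, and that two strong new sigma bonds should pay for it. As to the reaction energy, the forecaster reasoned that two sigma bonds replace two pi bonds, and it expected a strongly exothermic step.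

Now we need an energy, and with it a convention: the level is ωB97M-V/def2-TZVP//B3LYP-D3(BJ)/def2-SVP in the gas phase and the energies are given in electronic energy, unless something else is named; a barrier is counted from the separated molecules. For the saddle point the calculation gives a barrier of 13.9 kcal/mol in electronic energy above the separated molecules at ωB97M-V/def2-TZVP//B3LYP-D3(BJ)/def2-SVP in the gas phase. On that height, the blind forecast of 12.0 kcal/mol for the barrier in electronic energy above the separated molecules at ωB97M-V/def2-TZVP//B3LYP-D3(BJ)/def2-SVP in the gas phase came out 1.9 kcal/mol too low, which counts as a hit. Across the whole step we get a reaction energy in electronic energy between the separate, relaxed molecules of the two sides at ωB97M-V/def2-TZVP//B3LYP-D3(BJ)/def2-SVP in the gas phase that comes to -43.6 kcal/mol. The blind forecast of -46.0 kcal/mol for the reaction energy in electronic energy between the separate, relaxed molecules of the two sides at ωB97M-V/def2-TZVP//B3LYP-D3(BJ)/def2-SVP in the gas phase came out 2.4 kcal/mol too low.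

That was one number for the barrier; let us walk through the others. With the vibrations in their ground state we have a barrier of 14.8 kcal/mol in electronic energy with zero-point energy above the separated molecules at ωB97M-V/def2-TZVP//B3LYP-D3(BJ)/def2-SVP in the gas phase. The thermal step comes next, with a barrier of 14.2 kcal/mol in enthalpy above the separated molecules at ωB97M-V/def2-TZVP//B3LYP-D3(BJ)/def2-SVP in the gas phase. The free energy of activation is the free energy of the transition state minus that of the chosen starting point, the quantity that enters a rate expression. In the harmonic treatment we find a barrier of 27.3 kcal/mol in free energy (harmonic, 1 atm) above the separated molecules at ωB97M-V/def2-TZVP//B3LYP-D3(BJ)/def2-SVP in the gas phase. Treating the low modes differently leaves us with a barrier of 27.9 kcal/mol in free energy (low modes after Grimme, 1 atm) above the separated molecules at ωB97M-V/def2-TZVP//B3LYP-D3(BJ)/def2-SVP in the gas phase. Changing the standard state as well, we write down a barrier of 26.0 kcal/mol in free energy (low modes after Grimme, 1 M) above the separated molecules at ωB97M-V/def2-TZVP//B3LYP-D3(BJ)/def2-SVP in the gas phase.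

Then the other question: from where do we count? The two partners form a complex on the way in. Counting from it, the same saddle point has a barrier of 18.8 kcal/mol in electronic energy above the complex of the two partners at ωB97M-V/def2-TZVP//B3LYP-D3(BJ)/def2-SVP in the gas phase. In free energy this second zero yields a barrier of 21.0 kcal/mol in free energy (low modes after Grimme, 1 atm) above the complex of the two partners at ωB97M-V/def2-TZVP//B3LYP-D3(BJ)/def2-SVP in the gas phase.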